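Bonds to account for in `CO[B:5](OC)[CH2:8]/[CH:2]=[CH:1]/Cl.C[CH:7]=[O:4]>>CO[B:5](OC)[O:4][C@H:7](C)[C@@H:1](Cl)[CH:2]=[CH2:8]`: C1-C7 and B5-O4 are new on the product side, and C8-B5 is gone. As drawn, from left to right, this step is an allylboration of an aldehyde.

Left side, two molecules. The boron partner `CO[B:5]([CH2:8]/[CH:2]=[CH:1]/Cl)OC` is a dimethyl boronate: B5 carries two methoxy groups and the methylene carbon C8, C8 is joined to C2, and C2 is double-bonded to C1, which bears a chlorine and a hydrogen. C8 and the chlorine are drawn trans across that double bond. The aldehyde `C[CH:7]=[O:4]` is acetaldehyde: C7 bears a methyl group and a hydrogen and is double-bonded to O4.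

Right side, one molecule, the borate ester `[CH2:8]=[CH:2][C@H:1](Cl)[C@@H:7](C)[O:4][B:5](OC)OC`. B5 passes from C8 to O4 and has three oxygens around it, O4 and the two methoxy oxygens. O4-C7 drops to a single bond. C1-C2 drops to a single bond, and C2-C8 rises to a double bond, with C8 as a methylene end. C1 and C7 are neighbouring stereocentres, each drawn with a defined configuration: C1 bears the chlorine and the vinyl group, and C7 bears the methyl group and O4.

All energies are electronic energies in the gas phase; the two levels differ in how the energy is computed, not in the structures: the geometries are those of B3LYP-D3(BJ)/def2-SVP; each reaction energy is taken between the separate, relaxed molecules of the two sides. This step's reaction energy reads -46.6 kcal/mol at M06-2X/def2-TZVP and -44.3 kcal/mol at ωB97M-V/def2-TZVP, a shift of +2.3 kcal/mol. Over 98 counted steps of this class, the median shift is +2.6 kcal/mol, with eight of ten between +2.1 kcal/mol and +3.1 kcal/mol; among those counted, this step lies inside that span. For a further step of this class, add 2.6 kcal/mol to its reaction energy at M06-2X/def2-TZVP to estimate the one at ωB97M-V/def2-TZVP, give or take 0.5 kcal/mol (how far that span reaches from its median); such a margin covers the move from one level to the other and says nothing of the error left at the second. Worked on this step, -46.6 kcal/mol plus 2.6 kcal/mol makes -44.0 kcal/mol; the calculation at ωB97M-V/def2-TZVP has -44.3 kcal/mol; the two values lie 0.3 kcal/mol apart, inside the margin.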